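Two new bonds have to be made when `Cl[C:3]#[N+:7][N-:9]c1ccccc1` meets `CC[C:2](C)=[CH2:8]`, and the labels allow two ways of pairing the ends. The first molecule offers a chain of three atoms, C3, N7 and N9: C3 bears the chlorine and N9 bears the phenyl ring. It is drawn with a positive formal charge on N7 and a negative one on N9. The second molecule offers the double bond between C2, which carries a methyl and an ethyl group, and C8, a methylene end. In one pairing C3-C8 forms and N9-C2 forms. In the other, C3-C2 forms and N9-C8 forms. In both pairings C2-C8 drops to a single bond, C3-N7 drops from a triple to a double bond, and no bond between two atoms is lost outright.

The first pairing is the substituted carbon at nitrogen path, drawn in full as `Cl[C:3]#[N+:7][N-:9]c1ccccc1.CC[C:2](C)=[CH2:8]>>CC[C@@:2]1(C)[N:9](c2ccccc2)[N:7]=[C:3](Cl)[CH2:8]1`, and it ends in `CC[C@]1(C)CC(Cl)=NN1c1ccccc1`. The second is the substituted carbon at carbon path, drawn as `Cl[C:3]#[N+:7][N-:9]c1ccccc1.CC[C:2](C)=[CH2:8]>>CC[C@:2]1(C)[C:3](Cl)=[N:7][N:9](c2ccccc2)[CH2:8]1`, and it ends in `CC[C@@:2]1(C)[CH2:8][N:9](c2ccccc2)[N:7]=[C:3]1Cl`. Each product holds a ring of five atoms and carries no formal charges as drawn. The ring runs C2, N9, N7, C3, C8 in the one product and C2, C3, N7, N9, C8 in the other. In both, C3 keeps its chlorine and N9 keeps its phenyl ring. The neighbours of C2 tell the two products apart: N9 in the first, C3 in the second, with the methyl group, the ethyl group and C8 common to both.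

The shared starting point poses three questions. How far have the new bonds come at each transition state? How high is each barrier? And in what do the two saddle points differ?

Progress along a forming bond is judged from its order, and by bond order is meant the Wiberg bond order in the IAO basis, by charge the IAO charge, at B3LYP-D3(BJ)/def2-SVP. At the transition state of the substituted carbon at nitrogen path the reacting atoms form a ring of five atoms. For the two new bonds of that pairing, C3-C8 has covered 19% of the way to its product bond order at the transition state of the substituted carbon at nitrogen path, and N9-C2 has covered 12% of the way to its product bond order. Turning to the rival pairing, C3-C2 has covered 20% of the way to its product bond order at the transition state of the substituted carbon at carbon path, and N9-C8 has covered 18% of the way to its product bond order. As for the position of the saddle points along the two paths, the transition state is early in both paths.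

The second question needs energies, and the level is ωB97M-V/def2-TZVP//B3LYP-D3(BJ)/def2-SVP in the gas phase, the energies are given in electronic energy and a barrier is counted from the separated molecules, unless something else is named. With both saddle points in hand, from the substituted carbon at nitrogen path to the substituted carbon at carbon path the barrier in electronic energy above the separated molecules at ωB97M-V/def2-TZVP//B3LYP-D3(BJ)/def2-SVP in the gas phase goes up by 2.2 kcal/mol, from 3.2 kcal/mol to 5.4 kcal/mol. In the calculation, the substituted carbon at nitrogen path is favoured over the substituted carbon at carbon path, of the paths computed.

The third question goes atom by atom through the reacting ends, starting with the chain. At the carbon that bears the chlorine, the charge on C3 at the transition state of the substituted carbon at nitrogen path, -0.05 e, and that at the transition state of the substituted carbon at carbon path, -0.07 e, are about the same. At the nitrogen that bears the phenyl ring, the charge on N9 at the transition state of the substituted carbon at nitrogen path, -0.20 e, is more negative than that at the transition state of the substituted carbon at carbon path, -0.17 e. The two carbons of the former double bond come next, named in the order C8, then C2. They carry -0.31 e on C8 at the transition state of the substituted carbon at nitrogen path and 0.05 e on C2. On the rival path the same two atoms carry -0.29 e on C8 at the transition state of the substituted carbon at carbon path and 0.04 e on C2.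

Two further comparisons remain, one for the ends of the paths and one for the saddle points. For the two ring products, the reaction energy in electronic energy between the separate, relaxed molecules of the two sides at ωB97M-V/def2-TZVP//B3LYP-D3(BJ)/def2-SVP in the gas phase on the substituted carbon at carbon path, -76.8 kcal/mol, is lower than that on the substituted carbon at nitrogen path, -75.5 kcal/mol. For the same two saddle points, the barrier in electronic energy above the separated molecules at B3LYP-D3(BJ)/def2-SVP in the gas phase on the substituted carbon at carbon path, 0.8 kcal/mol, is higher than that on the substituted carbon at nitrogen path, -1.5 kcal/mol.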